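Two bonds define the step `C1CC1[C:1]1=[CH:2][CH:7]=[CH:5][C@@H:4]1[SiH3:8]>>C1CC1[C@:1]1([SiH3:8])[CH:4]=[CH:5][CH:7]=[CH:2]1`: Si8-C1 forms and Si8-C4 breaks. The silyl group starts on C4, a ring carbon that also carries a hydrogen, and ends on C1, the neighbouring ring carbon that carries the cyclopropyl group in both structures. The five-membered ring has to rewrite its bonding as well. C4-C5 and C2-C7 each rise to a double bond, while C1-C2 and C7-C5 each drop to a single bond. As drawn, from left to right, this step is a [1,5]-sigmatropic shift of a silyl group around a cyclopentadiene ring.

One saddle point separates the two structures, and its height can be quoted as several numbers, all of them correct. How high is it? How far does the figure move when the kind of energy changes, and how far when the method changes on the same geometries? What does a continuum medium do to it? And where does the step end, measured from its start?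

A common reference comes before any figure: energies are given in electronic energy at ωB97M-V/def2-TZVP//B3LYP-D3(BJ)/def2-SVP in the gas phase, unless something else is named, and a barrier is counted from the reactant at its lowest located minimum. On that footing, the calculation finds a barrier of 13.5 kcal/mol in electronic energy above the reactant at its lowest located minimum at ωB97M-V/def2-TZVP//B3LYP-D3(BJ)/def2-SVP in the gas phase.

Now the kinds of energy, taken one at a time. The vibrational ground state enters with a barrier of 13.3 kcal/mol in electronic energy with zero-point energy above the reactant at its lowest located minimum at ωB97M-V/def2-TZVP//B3LYP-D3(BJ)/def2-SVP in the gas phase. The next entry is a barrier of 12.8 kcal/mol in enthalpy above the reactant at its lowest located minimum at ωB97M-V/def2-TZVP//B3LYP-D3(BJ)/def2-SVP in the gas phase. The saddle point then stands at a barrier of 14.2 kcal/mol in free energy (harmonic, 1 atm) above the reactant at its lowest located minimum at ωB97M-V/def2-TZVP//B3LYP-D3(BJ)/def2-SVP in the gas phase. Changing how the vibrations are handled brings a barrier of 13.9 kcal/mol in free energy (low modes after Grimme, 1 atm) above the reactant at its lowest located minimum at ωB97M-V/def2-TZVP//B3LYP-D3(BJ)/def2-SVP in the gas phase.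

The standard state of a free energy for dissolved species is the reference concentration at which every species is counted. With that reference changed, the calculation arrives at a barrier of 14.2 kcal/mol in free energy (harmonic, 1 M) above the reactant at its lowest located minimum at ωB97M-V/def2-TZVP//B3LYP-D3(BJ)/def2-SVP in the gas phase. The companion figure is a barrier of 13.9 kcal/mol in free energy (low modes after Grimme, 1 M) above the reactant at its lowest located minimum at ωB97M-V/def2-TZVP//B3LYP-D3(BJ)/def2-SVP in the gas phase.

The geometries can stay fixed while the method varies. On the geometries optimised at B3LYP-D3(BJ)/def2-SVP, the saddle point's and those of the minima on both sides, the barrier in electronic energy above the reactant at its lowest located minimum in the gas phase comes to 15.3 kcal/mol at B3LYP-D3(BJ)/def2-SVP, 13.3 kcal/mol at M06-2X/6-31G(d), 15.1 kcal/mol at ωB97X-D/def2-SVP, 14.7 kcal/mol at ωB97X-D/def2-TZVP and 13.5 kcal/mol at ωB97M-V/def2-TZVP. Each method can also be read against the one that supplied the geometries. In electronic energy in the gas phase, the change from B3LYP-D3(BJ)/def2-SVP to M06-2X/6-31G(d)//B3LYP-D3(BJ)/def2-SVP lowers the barrier, counted from the reactant at its lowest located minimum, by 2.1 kcal/mol. For the next method, in electronic energy in the gas phase, the change from B3LYP-D3(BJ)/def2-SVP to ωB97X-D/def2-SVP//B3LYP-D3(BJ)/def2-SVP moves the barrier, counted from the reactant at its lowest located minimum, by 0.2 kcal/mol, which counts as about the same. With the triple-zeta basis, in electronic energy in the gas phase, the change from B3LYP-D3(BJ)/def2-SVP to ωB97X-D/def2-TZVP//B3LYP-D3(BJ)/def2-SVP moves the barrier, counted from the reactant at its lowest located minimum, by 0.7 kcal/mol, which counts as about the same.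

The medium is the last variable on this saddle point. Going from the gas phase to a conductor-like polarizable continuum model of acetonitrile at B3LYP-D3(BJ)/def2-SVP, in electronic energy, moves the barrier, counted from the reactant at its lowest located minimum, by 0.2 kcal/mol, which counts as about the same. Going from the gas phase to the SMD (solvation model based on density) continuum model of acetonitrile at B3LYP-D3(BJ)/def2-SVP, in electronic energy, moves the barrier, counted from the reactant at its lowest located minimum, by 0.1 kcal/mol, which counts as about the same. Going from the gas phase to a conductor-like polarizable continuum model of toluene at B3LYP-D3(BJ)/def2-SVP, in electronic energy, moves the barrier, counted from the reactant at its lowest located minimum, by 0.1 kcal/mol, which counts as about the same. Going from the gas phase to the SMD (solvation model based on density) continuum model of toluene at B3LYP-D3(BJ)/def2-SVP, in electronic energy, moves the barrier, counted from the reactant at its lowest located minimum, by 0.1 kcal/mol, which counts as about the same.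

Beyond the saddle point lies the product, with the silyl group on C1.

The step has a reaction energy of 2.7 kcal/mol in electronic energy between the minima at the two ends of the path at ωB97M-V/def2-TZVP//B3LYP-D3(BJ)/def2-SVP in the gas phase. The step also has a reaction energy of 3.4 kcal/mol in electronic energy between the minima at the two ends of the path at B3LYP-D3(BJ)/def2-SVP in the gas phase.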